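`C[C@@:7]12CC[C@@H:6]([N:2]=[N:8]1)[N:5]=[N:3]2>>C[C:7]1=[N:8][N:2]=[CH:6]CC1.[N:5]#[N:3]`

`COC(OC)[C@@H]1C[C@H:6]2[N:2]=[N:8][C@:7]1(C)[N:3]=[N:5]2>>COC(OC)[C@@H]1C[CH:6]=[N:2][N:8]=[C:7]1C.[N:5]#[N:3]`

Taken from left to right as drawn, each of the two reactions is a retro-Diels-Alder loss of dinitrogen from the bridged adduct of an azine and an alkene or allene.

Same in both the hydrogen member and the dimethoxymethyl member: the reacting core and the labels on it, and the bonds that differ between the two sides. Left-hand side: one bicyclic molecule with bridgeheads C6 and C7; C7 carries a methyl group and C6 a hydrogen. Three bridges join the bridgeheads: N2 and N8, double-bonded to each other; N3 and N5, also double-bonded to each other; and a two-carbon bridge. Right-hand side: two molecules, a six-membered ring and dinitrogen.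

Gone on the right-hand side: C7-N3 and N5-C6, which both break. C7-N8 and C6-N2 are single on the left and double on the right. N2-N8 is double on the left and single on the right. N3-N5 is double on the left and triple on the right, and those two atoms are the dinitrogen.

The one changed group: the ring carbon bonded to C7 has a hydrogen in the hydrogen member where the dimethoxymethyl member has the dimethoxymethyl group, on both sides of the reaction. That group stands on no atom whose bonds change: its ring carbon is next to C7, and one methylene carbon separates it from C6.

The same structures, optimised at B3LYP-D3(BJ)/def2-SVP, are used for both kinds of energy, and the harmonic frequencies come from that level; the four reaction energies are computed at B3LYP-D3(BJ)/def2-SVP for the gas phase; either member's reaction energy is a difference between the separate, relaxed molecules of the two sides: right-hand side less left-hand side; two reaction energies within 1.0 kcal/mol of each other are too close to call; otherwise the more negative one is named as the lower; the conditions behind a free energy are an ideal gas at 1 atm for each molecule, and 298.15 K; two product molecules have more free motion than the one reactant had, and only the free energy counts that gain of entropy.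

The reaction energies in electronic energy are -32.3 kcal/mol (the hydrogen member) and -33.1 kcal/mol (the dimethoxymethyl member), 0.8 kcal/mol from each other: no lower member is named.

For the reaction energy in free energy the calculation returns -47.5 kcal/mol for the hydrogen member and -48.8 kcal/mol for the dimethoxymethyl member; the dimethoxymethyl member's reaction energy is the lower of the two, by 1.3 kcal/mol.

Run the dimethoxymethyl member's reaction forwards and the hydrogen member's backwards, on paper: the energy of that exchange is the dimethoxymethyl member's reaction energy less the hydrogen member's.

The step from electronic energy to free energy changes the reaction energy of the hydrogen member by -15.2 kcal/mol and that of the dimethoxymethyl member by -15.7 kcal/mol; that takes the difference from -0.8 kcal/mol to -1.3 kcal/mol: a change of 0.5 kcal/mol.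

Within the class (416 counted pairs from 385 reactions), by size, reaction energies shift by 15.3 kcal/mol in the median and differences change by 0.2 kcal/mol; eight in ten differences change by no more than 0.4 kcal/mol; ranking is possible in electronic energy for 191 pairs: in free energy the ranking comes out the same in 174, opposite in none, too close to call in 17; this pair was itself counted for the class.

For a pair of the class that was not counted, the difference in electronic energy is kept as the estimate in free energy, with 0.4 kcal/mol either way covering eight cases out of ten; of the 191 ranked pairs the ranking survives in 174; single reaction energies are shifted at least twice as much, 15.3 kcal/mol against 0.2 kcal/mol in the median; the 0.4 kcal/mol reflects how the differences scatter, not how accurate the harmonic treatment is.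

The rule, applied to this pair, misses by 0.5 kcal/mol, outside the 0.4 kcal/mol allowed; no ranking can be given in electronic energy; in free energy the dimethoxymethyl member is the lower.

How often such an estimate holds was counted on some computed cases of the class; for further cases it may hold less often.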